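Here is today's step, as drawn: `COc1ccccc1-[n:3]1[n:9][n:4][c:2](C)[n:8]1>>COc1ccccc1[N-:3][N+:8]#[C:2]C.[N:9]#[N:4]`. The forecaster thought straight away of the ring and of what it would cost to open it. As drawn, from left to right, this step is a loss of dinitrogen from a 2,5-disubstituted tetrazole to a nitrile imine.

Before we go on, what can you read off the drawing yourself? You have a five-membered ring of four nitrogens and one carbon. N3 carries the methoxyphenyl group and C2 carries the methyl group. On the benzene ring the methoxy group stands right next to the carbon bonded to N3. Walk round the five-membered ring from N3 and you meet N9, N4, C2 and N8, and N8 is bonded back to N3. Two ring bonds break, C2-N4 and N3-N9. N9 and N4 leave as dinitrogen, and N3, N8 and C2 remain as a chain that keeps both substituents.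

What would you say about the height of the pass from that alone? The forecaster judged this ring to be quite stable. It reasoned that losing the ring's stability should cost a lot.

And the lengths at the transition state? The forecaster argued that the carbon end would be the poorer leaving partner. It expected the aryl ring to stabilise the nitrogen end. It concluded that C2-N4 should stretch further than N3-N9.

And where on the road between reactant and products should the transition state stand? The forecaster expected a step near thermoneutral in enthalpy and favourable in free energy. It concluded that the transition state should sit roughly midway.

Now to the calculation, one question at a time. What does the top of the path look like? The optimised structure has a single imaginary frequency of 440i cm-1. The path has a single stage.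

Take the carbon end of the leaving pair next. In the calculation the path starts from a C2-N4 distance of 1.36 Å at the reactant end of the path and arrives at a C2-N4 distance of 1.78 Å at the transition state. The forecast of 2.15 Å for C2-N4 was 0.37 Å too long.

And the nitrogen end, on the aryl side of the ring? Here the path starts from an N3-N9 distance of 1.33 Å at the reactant end of the path and comes to an N3-N9 distance of 2.18 Å at the transition state. The forecast of 1.95 Å for N3-N9 was 0.23 Å too short.

How is the motion over the top shared between these two bonds? C2-N4 makes up 86% of the stretching of the two breaking bonds in the imaginary mode, and N3-N9 makes up 14% of the stretching of the two breaking bonds in the imaginary mode.

So how high is that top? You need the ground rules for every energy from here on: barriers are counted from the minimum at the reactant end of the path; unless something else is named they are given in free energy (low modes after Grimme, 1 M), in the gas phase, at ωB97M-V/def2-TZVP//B3LYP-D3(BJ)/def2-SVP. For this step the calculation gives a 41.6 kcal/mol barrier in free energy (low modes after Grimme, 1 M) above the minimum at the reactant end of the path at ωB97M-V/def2-TZVP//B3LYP-D3(BJ)/def2-SVP in the gas phase. The blind forecast of 38.0 kcal/mol for the barrier in free energy (low modes after Grimme, 1 M) above the minimum at the reactant end of the path at ωB97M-V/def2-TZVP//B3LYP-D3(BJ)/def2-SVP in the gas phase was 3.6 kcal/mol too low. Across the whole step, from one end of the path to the other, the computed figure is a 12.9 kcal/mol reaction energy in free energy (low modes after Grimme, 1 M) between the minima at the two ends of the path at ωB97M-V/def2-TZVP//B3LYP-D3(BJ)/def2-SVP in the gas phase. At this level and between these minima, the forecast that the step would be favourable in free energy does not hold.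

Where does the charge sit at the top? One more convention comes in here: the bond orders are of Wiberg's kind, in the IAO basis and the charges are IAO charges, at B3LYP-D3(BJ)/def2-SVP. Start with the nitrogen that bears the aryl group. The path takes it from a charge of 0.15 e on N3 at the reactant end of the path to a charge of -0.18 e on N3 at the transition state. For the leaving pair, the reactant end of the path has a charge of -0.10 e on N9 at the reactant end of the path and a charge of -0.22 e on N4. The transition state has a charge of -0.05 e on N9 at the transition state and a charge of -0.06 e on N4.

What about the bonds themselves at that point? The transition state shows C2-N4 with a bond order of 0.54 and N3-N9 with a bond order of 0.31. Beside them stand C2-N8 with a bond order of 1.91 and N9-N4 with a bond order of 2.50.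

How much of the road does that cover? C2-N4 has covered 60% of the way to its product bond order, and N3-N9 has covered 76% of the way to its product bond order. The two breaking bonds have made 68% of their change in bond order on average. As for the sequence, along the path N3-N9 changes before C2-N4. The blind forecast that the transition state would be central does not hold: this is a late transition state.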